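On seeing the two structures, the forecaster thought of a cyclic double transfer of hydrogen. The molecules are `CNN` and `CN=O`, and the labelled reaction is `C[N:9]=[O:6].N[NH:1][CH3:4]>>C[NH:9][OH:6].N[N:1]=[CH2:4]`. To fix the names: partner A is `[CH3:4][NH:1]N`, which bears N1, H1, H4 and C4, and partner B is `C[N:9]=[O:6]`, which bears O6 and N9. As drawn, C4-H4 breaks and N1-H1 breaks, while N9-H4 forms and O6-H1 forms. The reacting atoms close a ring of six atoms at the transition state.

The forecaster reasoned that the two transfers would be coupled to each other. It reasoned that breaking a carbon-hydrogen bond should cost something, and that the coupling should keep the climb under that of a lone hydride abstraction. The forecaster pictured the hydrogen on N1 as mildly acidic and the oxygen as the basic end of its partner. From this it expected the new bond from oxygen to hydrogen to be the more developed one at the saddle point. The forecaster expected H4 to be already lifted away from its carbon, with that transfer trailing somewhat. With bonds made and broken to a like degree, the forecaster judged that the transition state would be central.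

What has to be known to test any of this? The geometry of the saddle point comes before everything else, and within it the bond from carbon to the departing hydrogen. How long is it where the path begins? The optimised structures have C4-H4 at 1.12 Å at the reactant end of the path, and then C4-H4 at 1.63 Å at the transition state. On this distance, the forecast of 1.35 Å for C4-H4 is 0.28 Å shorter than the calculated value. The same hydrogen is received by the nitrogen of the other molecule, where the calculation finds N9-H4 at 1.13 Å.

Now the second hydrogen. Where does H1 stand at the saddle point? Its old bond is found as N1-H1 at 1.05 Å, and its new one as O6-H1 at 1.75 Å. The forecast of 1.25 Å for O6-H1 is 0.50 Å shorter than the calculated value.

Lengths alone do not say how far a bond has changed, and for that a measure must be agreed: charges are IAO charges and bond orders are Wiberg bond orders in the IAO basis, at B3LYP-D3(BJ)/def2-SVP. By that measure, C4-H4 has covered 76% of the way to its product bond order at the transition state, and N9-H4 has covered 75% of the way to its product bond order. For the other pair, N1-H1 has covered 14% of the way to its product bond order, and O6-H1 has covered 12% of the way to its product bond order. The forecast that O6-H1 would be the more developed new bond, with the transfer of H4 trailing, does not hold: H4 leads by this measure. What does this give over all four bonds? The computed answer is that on average the four forming and breaking bonds stand at 44% of their change in bond order. As to where the saddle point lies along the path, the blind forecast that the transition state would be central holds: the transition state is central.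

Is it a proper saddle point, and which motion carries the system across it? The frequency analysis shows a single imaginary frequency of 543i cm-1, and of the stretching of the four forming and breaking bonds in the imaginary mode, C4-H4 makes up 57%.

The height remains. Before any energy is quoted, the convention must be stated: energies are given in electronic energy at ωB97M-V/def2-TZVP//B3LYP-D3(BJ)/def2-SVP in the gas phase, unless something else is named, and a barrier is counted from the complex of the two partners. Does the result depend on the functional? In the calculation, the barrier in electronic energy above the complex of the two partners in the gas phase, always with the saddle point and the minima on both sides as optimised at B3LYP-D3(BJ)/def2-SVP, comes to 21.4 kcal/mol at B3LYP-D3(BJ)/def2-SVP, 32.5 kcal/mol at M06-2X/def2-TZVP and 33.1 kcal/mol at ωB97M-V/def2-TZVP. Against that last value, the blind forecast of 22.0 kcal/mol for the barrier in electronic energy above the complex of the two partners at ωB97M-V/def2-TZVP//B3LYP-D3(BJ)/def2-SVP in the gas phase lies 11.1 kcal/mol under the calculated value.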